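What sits at the reacting atoms of this step, and which bonds change between them?

A methyl group sits on every labelled atom of the drawing: `C/[N:8]=[N+:3](\C)[N-:9]C.C[C:4]#[C:5]C>>C[N:8]1[N:3](C)[N:9](C)[C:5](C)=[C:4]1C`. The step drawn here, read from left to right, is a 1,3-dipolar cycloaddition of an azimine to an alkyne.

The azimine `C/[N:8]=[N+:3](\C)[N-:9]C` is an open chain of three nitrogens, N8, N3 and N9. N8 is double-bonded to N3, and N3 is singly bonded to N9. Formal charges stand on two of these atoms: plus on the central N3 and minus on the end atom N9, while the other end atom, N8, carries none. The alkyne `C[C:4]#[C:5]C` has its carbons C4 and C5 joined by a triple bond. Two new bonds form, N8-C4 and N9-C5, each joining one end of the nitrogen chain to one alkyne carbon. N8-N3 drops to a single bond, and C4-C5 is a double bond in the product `C[C:5]1=[C:4](C)[N:8](C)[N:3](C)[N:9]1C`. That product is a ring of five atoms, N8, N3, N9, C5 and C4 in that order, and it carries no formal charge on any nitrogen.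

Barriers are heights above the separated molecules; all barriers rest on electronic energies from B3LYP-D3(BJ)/def2-SVP; every structure stays as optimised in the gas phase; a solvent model changes the energy alone. In a conductor-like polarizable continuum model of acetonitrile this step's barrier is 25.2 kcal/mol; in the SMD (solvation model based on density) continuum model of acetonitrile it is 25.0 kcal/mol; the shift with the change of model is -0.2 kcal/mol. Looking at all 418 counted steps of this class, the median of the shifts is -1.0 kcal/mol, and -1.5 kcal/mol to -0.5 kcal/mol is the span of eight in ten; this step, itself counted, lies above that span. As for a further step of this class, the estimate of the barrier in the SMD model of acetonitrile is the value in the conductor-like model of acetonitrile less 1.0 kcal/mol, in most cases within 0.5 kcal/mol, the span's greatest distance from the median; the margin takes up the spread of the shift: how near a continuum model comes to a real solvent is another matter. Worked through for this step, 25.2 kcal/mol less 1.0 kcal/mol equals 24.2 kcal/mol; in the SMD model of acetonitrile the calculation finds 25.0 kcal/mol, a distance of 0.8 kcal/mol, outside the margin; had nothing been taken off, only 0.2 kcal/mol would lie between the two: this step is served better without the rule.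

How often such an estimate holds was counted on some computed cases of the class; for further cases it may hold less often.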